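The groups around the reacting atoms can be read off the drawing of `COC/[CH:9]=[CH:2]/[CH:1]=[CH:5]/C.FC[CH:6]=[O:8]>>COC[C@@H:9]1[CH:2]=[CH:1][C@H:5](C)[C@@H:6](CF)[O:8]1`. On the diene, the terminal carbon C9 carries a methoxymethyl group and the other terminal carbon, C5, carries a methyl group. On the aldehyde, the carbonyl carbon C6 carries a fluoromethyl group and is double-bonded to O8. Two bonds must form, C5-C6 and C9-O8, and they close a six-membered ring. Along the way C6-O8 drops to a single bond, C2-C9 and C5-C1 drop to single bonds, and C1-C2 rises to a double bond.

As drawn, from left to right, this step is a hetero-Diels-Alder reaction of a diene with a heterodienophile.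

The forecaster reasoned that a carbonyl partner would face a higher barrier than an all-carbon one because the carbon-oxygen pi bond would be strong and the oxygen lone pair would repel the approaching diene. It expected the fluoromethyl group to draw electron density from C6 and to trim that barrier somewhat. The forecaster reasoned that the step would trade a carbon-carbon pi bond and a carbon-oxygen pi bond for two sigma bonds. It expected the adduct to lie below the reactants in electronic energy, but it reasoned that a strong carbonyl pi bond would leave the gain under that of a carbocyclic adduct.

The transition state of the calculation is exo, and the reacting atoms form a ring of six atoms. Here the level is ωB97M-V/def2-TZVP//B3LYP-D3(BJ)/def2-SVP in the gas phase, energies are told in electronic energy and a barrier is measured from the separated molecules, save where something else is named. This saddle point carries a barrier of 24.2 kcal/mol in electronic energy above the separated molecules at ωB97M-V/def2-TZVP//B3LYP-D3(BJ)/def2-SVP in the gas phase. The blind forecast of 25.0 kcal/mol for the barrier in electronic energy above the separated molecules at ωB97M-V/def2-TZVP//B3LYP-D3(BJ)/def2-SVP in the gas phase turned out 0.8 kcal/mol too high, which counts as a hit.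

The calculation also assigns the same saddle point a barrier of 27.3 kcal/mol in electronic energy above the complex of the two partners at ωB97M-V/def2-TZVP//B3LYP-D3(BJ)/def2-SVP in the gas phase. A second comparison of the two zeros stays with the method that supplied the structures. Counted from the complex of the two partners the barrier in electronic energy at B3LYP-D3(BJ)/def2-SVP in the gas phase is 6.3 kcal/mol higher than counted from the separated molecules. Keep basis-set superposition in mind: with a double-zeta basis, partners that sit close use each other's basis functions, so the complex and the saddle point both come out a few kcal/mol too low relative to the separated molecules.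

A separate question is what the choice of method does to one fixed set of structures. Keeping the structures of the saddle point and of the minima on both sides as B3LYP-D3(BJ)/def2-SVP gave them, the barrier in electronic energy above the separated molecules in the gas phase is 16.5 kcal/mol at B3LYP-D3(BJ)/def2-SVP, 15.9 kcal/mol at B3LYP-D3(BJ)/6-31G(d), 22.4 kcal/mol at M06-2X/6-311+G(d,p), 15.7 kcal/mol at PBE0-D3(BJ)/def2-SVP and 24.2 kcal/mol at ωB97M-V/def2-TZVP. One at a time, going from B3LYP-D3(BJ)/def2-SVP to B3LYP-D3(BJ)/6-31G(d)//B3LYP-D3(BJ)/def2-SVP, in electronic energy in the gas phase, moves the barrier, counted from the separated molecules, by 0.6 kcal/mol: the two values count as about the same. Next, going from B3LYP-D3(BJ)/def2-SVP to PBE0-D3(BJ)/def2-SVP//B3LYP-D3(BJ)/def2-SVP, in electronic energy in the gas phase, moves the barrier, counted from the separated molecules, by 0.8 kcal/mol: the two values count as about the same. Then, going from B3LYP-D3(BJ)/def2-SVP to M06-2X/6-311+G(d,p)//B3LYP-D3(BJ)/def2-SVP, in electronic energy in the gas phase, raises the barrier, counted from the separated molecules, by 5.9 kcal/mol.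

The last question is where the step leads. The path ends with a -24.9 kcal/mol reaction energy in electronic energy between the minima at the two ends of the path at ωB97M-V/def2-TZVP//B3LYP-D3(BJ)/def2-SVP in the gas phase. The same path carries a -21.7 kcal/mol reaction energy in electronic energy between the minima at the two ends of the path at B3LYP-D3(BJ)/def2-SVP in the gas phase. The two sides differ by a -29.0 kcal/mol reaction energy in electronic energy between the separate, relaxed molecules of the two sides at ωB97M-V/def2-TZVP//B3LYP-D3(BJ)/def2-SVP in the gas phase. The blind forecast of -20.0 kcal/mol for the reaction energy in electronic energy between the separate, relaxed molecules of the two sides at ωB97M-V/def2-TZVP//B3LYP-D3(BJ)/def2-SVP in the gas phase turned out 9.0 kcal/mol too high.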